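How high is the barrier of this step, and what does its transition state look like, when you start from nothing but the drawn structures?

Let us begin with what the forecaster could see, and what it could not. It had the two structures, the bonds that change, the level and the medium. It had no number of the calculation: no energy, no length, no bond order. You get the same view from the reaction as drawn: `Fc1cccc([N:6]=[N+:2]=[N-:8])c1.C[C:3](C)=[CH:1]CC#N>>C[C:3]1(C)[N:8]=[N:2][N:6](c2cccc(F)c2)[C@H:1]1CC#N`. As drawn, from left to right, this step is a 1,3-dipolar cycloaddition of an azide to an alkene. Partner A is `[N-:8]=[N+:2]=[N:6]c1cccc(F)c1`, which bears N2, N6 and N8, and partner B is `C[C:3](C)=[CH:1]CC#N`, which bears C1 and C3.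

Walk through the drawing with me. On partner A, N6 carries the fluorinated benzene ring, N2 stands in the middle and N8 is the free end. On partner B, C3 bears two methyl groups, while C1 bears one hydrogen and the side chain that ends in the cyano group. Two bonds form, N6-C1 and N8-C3, and they close a five-membered ring of C1, C3, N8, N2 and N6. C1-C3 drops to a single bond, and so does N6-N2.

From these structures the forecaster worked toward a barrier. It reasoned that partner A was a fairly ordinary azide. The forecaster judged that neither partner was tuned for a fast reaction. The forecaster assumed that the climb from the complex of the two partners would also have to pay for lost entropy. The two methyl groups on C3 should add to that cost. Then came the lengths. The forecaster reasoned that N8-C3 would trail at the carbon with the two methyl groups. N6-C1 should then be the shorter of the two bonds at the saddle point. With both bonds partly formed and partner A already bent, the saddle point should stand central on the path.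

Now we leave the forecast and turn to the calculation. The level is ωB97M-V/def2-TZVP//B3LYP-D3(BJ)/def2-SVP in the gas phase, the energies are given in free energy (low modes after Grimme, 1 M) and a barrier is counted from the complex of the two partners, unless something else is named. Take the frontier orbitals of the two partners to begin with. Partner A brings the HOMO of partner A at -6.6 eV at B3LYP-D3(BJ)/def2-SVP and the LUMO of partner A at -1.3 eV at B3LYP-D3(BJ)/def2-SVP. Partner B brings the HOMO of partner B at -7.1 eV at B3LYP-D3(BJ)/def2-SVP and the LUMO of partner B at -0.1 eV at B3LYP-D3(BJ)/def2-SVP. The gap from the HOMO of partner B to the LUMO of partner A at B3LYP-D3(BJ)/def2-SVP, 5.8 eV, is smaller than the gap from the HOMO of partner A to the LUMO of partner B at B3LYP-D3(BJ)/def2-SVP, 6.5 eV.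

Next, what does it cost to bring each partner into its shape at the saddle point? The electronic distortion energy of partner A at B3LYP-D3(BJ)/def2-SVP in the gas phase, 23.8 kcal/mol, is larger than that of partner B, 10.2 kcal/mol. Against these two costs stands the attraction between the distorted partners. The 23.8 kcal/mol of electronic energy to distort partner A, the 10.2 kcal/mol of electronic energy to distort partner B and the electronic interaction energy of -20.9 kcal/mol between them add up to the barrier of 13.1 kcal/mol in electronic energy above the separated molecules at B3LYP-D3(BJ)/def2-SVP in the gas phase.

Now for the climb that your question began with. The calculation arrives at a barrier of 29.3 kcal/mol in free energy (low modes after Grimme, 1 M) above the complex of the two partners at ωB97M-V/def2-TZVP//B3LYP-D3(BJ)/def2-SVP in the gas phase. The blind forecast of 27.0 kcal/mol for the barrier in free energy (low modes after Grimme, 1 M) above the complex of the two partners at ωB97M-V/def2-TZVP//B3LYP-D3(BJ)/def2-SVP in the gas phase lies 2.3 kcal/mol under the calculated value. Past the saddle point, the path ends with a reaction energy of -18.5 kcal/mol in free energy (low modes after Grimme, 1 M) between the minima at the two ends of the path at ωB97M-V/def2-TZVP//B3LYP-D3(BJ)/def2-SVP in the gas phase.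

Let us go back to the saddle point and the two bonds that close the ring. The optimised structure has N6-C1 at 2.18 Å at the transition state. The forecast of 2.15 Å for N6-C1 is 0.03 Å shorter than the calculated value and counts as a hit. The other new bond is N8-C3 at 2.10 Å. The forecast of 2.35 Å for N8-C3 is 0.25 Å longer than the calculated value. Set side by side, N8-C3 at the transition state, 2.10 Å, is shorter than N6-C1, 2.18 Å. The blind forecast that N8-C3 would trail and N6-C1 would be the shorter bond does not hold. For scale, the finished ring comes with N6-C1 at 1.46 Å at the product end of the path and N8-C3 at 1.49 Å.

For the last question we need a yardstick: the bond orders are of Wiberg's kind, in the IAO basis and the charges are IAO charges, at B3LYP-D3(BJ)/def2-SVP. At the saddle point the bonds already present stand as N6-N2 with a bond order of 1.37 at the transition state, N8-N2 with a bond order of 2.08 and C1-C3 with a bond order of 1.47. For the new bonds, the bond order of N6-C1 at the transition state, 0.31, is smaller than that of N8-C3, 0.37. Between the two molecules, partner B has given up 0.10 e of charge at the transition state and partner A has taken up 0.10 e of charge at the transition state. Along the path the bonds change in one stage.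

So how far have the two forming bonds come? N6-C1 has covered 32% of the way to its product bond order at the transition state, and N8-C3 has covered 38% of the way to its product bond order. On average the two forming bonds stand at 35% of their change in bond order. The blind forecast that the transition state would be central does not hold: the saddle point is early.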